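`Fc1ccccc1/[CH:9]=[S+:8]/[O-:3].CS[CH:7]=[CH2:2]`

The ring to watch has five atoms: C9, S8 and O3 from one partner, C2 and C7 from the other. As drawn, the step is `Fc1ccccc1/[CH:9]=[S+:8]/[O-:3].CS[CH:7]=[CH2:2]>>CS[C@H:7]1[O:3][S:8][C@H:9](c2ccccc2F)[CH2:2]1`. The step drawn here, read from left to right, is a 1,3-dipolar cycloaddition of a sulfine (a thiocarbonyl oxide) to an alkene.

Read the left side atom by atom. In `Fc1ccccc1/[CH:9]=[S+:8]/[O-:3]`, C9 carries a hydrogen and a benzene ring with a fluorine beside the point of attachment, and it is double-bonded to S8. S8 bears a formal positive charge, and O3, singly bonded to S8, bears a formal negative one. In `CS[CH:7]=[CH2:2]`, C2 is a terminal methylene carbon, double-bonded to C7, and C7 carries a hydrogen and a methylthio group.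

The right side holds a saturated five-membered ring. In `CS[C@H:7]1[O:3][S:8][C@H:9](c2ccccc2F)[CH2:2]1` it runs from C7 through O3, S8, C9 and C2 back to C7, and the formal charges are gone. The methylthio group stays on C7 and the fluorinated benzene ring stays on C9. Two bonds form, C9-C2 and O3-C7. C9-S8 drops to a single bond, and C2-C7 drops to a single bond.

Two conventions apply to the numbers along the path. Unless something else is named, an energy here is an electronic energy at B3LYP-D3(BJ)/def2-SVP in the gas phase, and a barrier is counted from the complex of the two partners. By bond order is meant the Wiberg bond order in the IAO basis, by charge the IAO charge.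

Take the atom pairs that the new bonds join, C9 with C2 and O3 with C7. 1% into the stretch of the path in which the bonds change, the electronic energy at B3LYP-D3(BJ)/def2-SVP in the gas phase stands at 5.6 kcal/mol above the complex of the two partners; C9-C2 is 2.64 Å long (bond order 0.07), O3-C7 is 2.75 Å long (0.04).

Where on the path does the transition state lie? The transition state lies at 39% of the stretch of the path in which the bonds change. Judged by how far the bond changes have come, the transition state is early. Its shape is exo, with the methylthio group as the reference.

How high does it stand? The calculation finds a 13.0 kcal/mol barrier in electronic energy above the complex of the two partners at B3LYP-D3(BJ)/def2-SVP in the gas phase. Beside that figure stands an 18.9 kcal/mol barrier in electronic energy above the complex of the two partners at ωB97M-V/def2-TZVP//B3LYP-D3(BJ)/def2-SVP in the gas phase. The path runs in one stage.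

Do C9-C2 and O3-C7 change together or one after the other? Along the path O3-C7 lags behind C9-C2. In the computed path, C9-C2 is half changed at 40% of the stretch of the path in which the bonds change, and O3-C7 is half changed at 66% of that stretch.

Look again at C9 with C2 and at O3 with C7. 77% into the stretch of the path in which the bonds change, the electronic energy at B3LYP-D3(BJ)/def2-SVP in the gas phase stands at 5.1 kcal/mol below the complex of the two partners; C9-C2 is 1.58 Å long (bond order 0.93), O3-C7 is 1.96 Å long (0.62). The point at 77% of that stretch is not the path's end: its energy stands 28.0 kcal/mol above the minimum at the product end of the path. The whole step comes out with a -33.1 kcal/mol reaction energy in electronic energy between the minima at the two ends of the path at B3LYP-D3(BJ)/def2-SVP in the gas phase.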